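I read the drawing. The methyl member is `C[C:9](C)=[S+:1][O-:8].c1coc([C:2]#[CH:6])n1>>C[C:9]1(C)[S:1][O:8][CH:6]=[C:2]1c1ncco1`, and the hydrogen member is `[CH2:9]=[S+:1][O-:8].c1coc([C:2]#[CH:6])n1>>c1coc([C:2]2=[CH:6][O:8][S:1][CH2:9]2)n1`. The alkyne is the same in both: `[CH:6]#[C:2]c1ncco1`, with the oxazole ring on C2 and a hydrogen on C6. The other partner is `C[C:9](C)=[S+:1][O-:8]` in one case and `[CH2:9]=[S+:1][O-:8]` in the other. The one change is the pair of groups on C9: two methyl groups or two hydrogens. C9-C2 forms and O8-C6 forms, so a ring of five atoms closes through S1. The change sits directly on a reacting atom, and that atom bonds to the alkyne carbon bearing the oxazole.

From the structures one would expect the methyl groups to act in two directions. The forecaster reasoned that they would push density into the carbon-sulfur double bond. That should make the dipole a slightly better donor toward the alkyne and help the methyl member a little. Against this it expected a distortion cost when C9 pyramidalized. It also expected repulsion between the methyl groups and the oxazole once the quaternary carbon was built next to C2. The forecaster judged that these penalties would outweigh the donor benefit. It concluded that the hydrogen member would have the lower barrier, and it guessed a figure for the gap.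

Energies are given in electronic energy at ωB97M-V/def2-TZVP//B3LYP-D3(BJ)/def2-SVP in the gas phase, unless something else is named, and a barrier is counted from the separated molecules. The blind forecast that the hydrogen member would have the lower barrier holds: the barrier in electronic energy above the separated molecules at ωB97M-V/def2-TZVP//B3LYP-D3(BJ)/def2-SVP in the gas phase for the methyl member, 19.7 kcal/mol, is higher than that for the hydrogen member, 18.5 kcal/mol. As to the margin, the blind forecast of 3.0 kcal/mol for the gap by which the hydrogen member would lie below the other, both barriers taken in electronic energy above the separated molecules at ωB97M-V/def2-TZVP//B3LYP-D3(BJ)/def2-SVP in the gas phase, came out 1.8 kcal/mol too large, which counts as a hit. With methyl groups on C9, the barrier in electronic energy above the separated molecules at ωB97M-V/def2-TZVP//B3LYP-D3(BJ)/def2-SVP in the gas phase of the methyl member lies 1.2 kcal/mol above that of the hydrogen member. For comparison, the barrier in electronic energy above the separated molecules at B3LYP-D3(BJ)/def2-SVP in the gas phase for the hydrogen member, 8.6 kcal/mol, and that for the methyl member, 8.8 kcal/mol, are about the same.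

Now I open the transition states. By bond order is meant the Wiberg bond order in the IAO basis, by charge the IAO charge, at B3LYP-D3(BJ)/def2-SVP. How far have the forming bonds come? The mean share of their change in bond order that the two forming bonds have made at the transition state of the hydrogen member, 30%, and that at the transition state of the methyl member, 30%, are about the same. The transition state is early in both members. I take the two forming bonds of the hydrogen member by name. At the transition state of the hydrogen member, C9-C2 and O8-C6 are about equally far along. How evenly do the bonds change across the pair? The synchronicity at the transition state of the hydrogen member, 0.92, is larger than that at the transition state of the methyl member, 0.83.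

Then the atoms. I begin at C9, the atom that carries the change. The charge on C9 at the transition state of the methyl member, -0.06 e, is more positive than that at the transition state of the hydrogen member, -0.43 e. O8 is the atom that closes onto C6. The charge on O8 at the transition state of the hydrogen member, -0.69 e, is more negative than that at the transition state of the methyl member, -0.66 e. Where does the step end? The reaction energy in electronic energy between the separate, relaxed molecules of the two sides at ωB97M-V/def2-TZVP//B3LYP-D3(BJ)/def2-SVP in the gas phase for the methyl member, -54.4 kcal/mol, is higher than that for the hydrogen member, -58.6 kcal/mol. I turn to C2, the alkyne carbon that bonds to C9. The charge on C2 at the transition state of the hydrogen member, -0.10 e, is more positive than that at the transition state of the methyl member, -0.16 e. Does the charge on C2 at the transition state go along with the barrier in this pair?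

In this pair the lower barrier in electronic energy above the separated molecules at ωB97M-V/def2-TZVP//B3LYP-D3(BJ)/def2-SVP in the gas phase goes with the less negative charge on C2 at the transition state.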